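The ring in which the bonds change is the place to begin, and its atoms carry labels in the reaction as drawn: `CC[N:7]=[N+:2]=[N-:4].N#CC[C:1]1=[CH:3]CCCC1>>CC[N:7]1[N:2]=[N:4][C@:1]2(CC#N)CCCC[C@H:3]12`. At the saddle point the reacting atoms N7, N2, N4, C1 and C3 form a ring of five atoms. As drawn, from left to right, this step is a 1,3-dipolar cycloaddition of an azide to an alkene.

The azide has an ethyl group on N7, and N7, N2 and N4 stand in a chain. The other molecule is a six-membered carbon ring with a double bond between C1 and C3. C1 bears the cyanomethyl group, and C3 bears one hydrogen. Two bonds form, N7-C3 and N4-C1. In the same step C3-C1 drops to a single bond, and N7-N2 drops to a single bond as well.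

The saddle point and the minima on both sides were optimised at B3LYP-D3(BJ)/def2-SVP. Every other level here is a single point on those geometries. What remains open is numerical. How high is the barrier at each level? How far does each of the five other levels stand from the geometry's own level? And how far apart in energy do the two sides of the step lie? The setting, unless another is named: electronic energy, B3LYP-D3(BJ)/def2-SVP, the gas phase, with a barrier measured from the separated molecules.

The shifts come ahead of the barriers. Start with a change of basis set alone, to B3LYP-D3(BJ)/6-31G(d). With B3LYP-D3(BJ)/def2-SVP as the reference, B3LYP-D3(BJ)/6-31G(d)//B3LYP-D3(BJ)/def2-SVP moves the barrier, counted from the separated molecules, by no more than 0.3 kcal/mol, in electronic energy in the gas phase: the two values count as about the same. The next two levels share one functional and differ in basis set. With B3LYP-D3(BJ)/def2-SVP as the reference, M06-2X/6-311+G(d,p)//B3LYP-D3(BJ)/def2-SVP gives a barrier, counted from the separated molecules, that is 6.3 kcal/mol higher, in electronic energy in the gas phase. For the second of this pair, with B3LYP-D3(BJ)/def2-SVP as the reference, M06-2X/def2-TZVP//B3LYP-D3(BJ)/def2-SVP gives a barrier, counted from the separated molecules, that is 10.5 kcal/mol higher, in electronic energy in the gas phase. Two levels remain, each with a functional of its own. With B3LYP-D3(BJ)/def2-SVP as the reference, ωB97M-V/def2-TZVP//B3LYP-D3(BJ)/def2-SVP gives a barrier, counted from the separated molecules, that is 7.2 kcal/mol higher, in electronic energy in the gas phase. Last in the series, with B3LYP-D3(BJ)/def2-SVP as the reference, ωB97X-D/def2-SVP//B3LYP-D3(BJ)/def2-SVP gives a barrier, counted from the separated molecules, that is 4.4 kcal/mol higher, in electronic energy in the gas phase.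

Now the barriers themselves, in that same order, opening with the geometry's own level. Level after level on the same structures (the saddle point and the minima on both sides, from B3LYP-D3(BJ)/def2-SVP), the barrier in electronic energy above the separated molecules in the gas phase reads 13.3 kcal/mol at B3LYP-D3(BJ)/def2-SVP, 13.0 kcal/mol at B3LYP-D3(BJ)/6-31G(d), 19.6 kcal/mol at M06-2X/6-311+G(d,p), 23.8 kcal/mol at M06-2X/def2-TZVP, 20.5 kcal/mol at ωB97M-V/def2-TZVP and 17.7 kcal/mol at ωB97X-D/def2-SVP.

One question remains, that of the two sides of the step, and the order of levels stays as it was. The series opens with a reaction energy that comes to -29.2 kcal/mol in electronic energy between the separate, relaxed molecules of the two sides at B3LYP-D3(BJ)/def2-SVP in the gas phase. Next comes a reaction energy that comes to -30.4 kcal/mol in electronic energy between the separate, relaxed molecules of the two sides at B3LYP-D3(BJ)/6-31G(d)//B3LYP-D3(BJ)/def2-SVP in the gas phase. Behind it stands a reaction energy that comes to -33.7 kcal/mol in electronic energy between the separate, relaxed molecules of the two sides at M06-2X/6-311+G(d,p)//B3LYP-D3(BJ)/def2-SVP in the gas phase. Then comes a reaction energy that comes to -28.9 kcal/mol in electronic energy between the separate, relaxed molecules of the two sides at M06-2X/def2-TZVP//B3LYP-D3(BJ)/def2-SVP in the gas phase. The next value is a reaction energy that comes to -33.1 kcal/mol in electronic energy between the separate, relaxed molecules of the two sides at ωB97M-V/def2-TZVP//B3LYP-D3(BJ)/def2-SVP in the gas phase. The series closes with a reaction energy that comes to -36.4 kcal/mol in electronic energy between the separate, relaxed molecules of the two sides at ωB97X-D/def2-SVP//B3LYP-D3(BJ)/def2-SVP in the gas phase.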